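Look at the board with me: `c1c2c(sc1C)C[N:7](C)C[C@@]2(c1ccc(Br)cc1)C.C=C[CH2:2][Br:6]>>C=C[CH2:2][N@@+:7]1(C)Cc2sc(C)cc2[C@@](C)(c2ccc(Br)cc2)C1.[Br-:6]`. The forecaster's first thought on seeing it was that two neutral molecules would turn into an ammonium cation and a bromide anion. In kind, the step is a substitution of halide by a tertiary amine. You can read the changes off the drawing. On the left, N7 carries a methyl group and two ring methylene groups, and it has no bond to the allyl unit. C2 is the methylene carbon of the allyl bromide, between the vinyl group and Br6. On the right, N7 bears four carbons and a positive charge, and Br6 stands alone as bromide. So N7-C2 forms and C2-Br6 breaks.

What did the forecaster make of the attacking atom? The forecaster judged N7 a fairly good nucleophile. What of the carbon under attack? The forecaster reasoned that the vinyl group next to C2 would help at the transition state and bring the barrier down from that of a simple alkyl bromide. The forecaster expected bromide to be a good leaving group. How high, then? The forecaster assumed that bringing two molecules together would add a cost in free energy to the electronic barrier. And the two bonds at the saddle point? The forecaster pictured a late transition state with strong ion-pair character. It expected C2-Br6 to be stretched past its normal length. It expected N7-C2 to be formed but long against a normal ammonium bond.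

Now to the calculation. A neural network potential named OrbMol v2 provided both energies and geometries. Barriers count from the isolated molecules, as gas-phase free energy (low modes after Grimme, 1 atm and 298 K), save where noted. How high does the barrier lie? The calculation gives the step a 38.7 kcal/mol barrier. The blind guess of 23.0 kcal/mol for the barrier came out 15.7 kcal/mol too low. The path was traced from one initial conformer.

What does the saddle point look like? GFN2-xTB yielded both the charges and the Wiberg bond orders. You find a bond order of 0.36 for N7-C2 in the transition structure beside a bond order of 0.43 for C2-Br6. The three reacting atoms make an angle N7-C2-Br6 of 166° at the saddle point.

Now the lengths of the two bonds. For the bond that breaks, the computed structures give C2-Br6 at 1.96 Å at the path's reactant end and a C2-Br6 distance of 2.59 Å at the saddle. The forecast of 2.50 Å for C2-Br6 was 0.09 Å too short. And the bond that forms? The optimised structures have an N7-C2 separation of 1.53 Å at the path's end and an N7-C2 distance of 1.97 Å at the transition state. The forecast of 2.10 Å for N7-C2 proved 0.13 Å too long. The potential aims to copy ωB97M-V/def2-TZVPD.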